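Two bonds have to be made and one broken in `C[CH:6]=[O:1].N[O:9][CH:2]=O>>C[C@@H:6]([O:1][CH:2]=O)[O:9]N`: C6-O9 forms, O1-C2 forms, and C2-O9 breaks. In this step two carbon-oxygen bonds form, a carbon-oxygen bond breaks and a carbon-oxygen double bond becomes a single bond; the steps of its class, steps that start from two molecules, taken from a public data set and computed anew, all share this pattern of bonds between the same elements. Of a structure only the changing bonds, and which of them have an atom in common, decide on membership; 10 non-hydrogen atoms is the largest member's size. One molecule is acetaldehyde: C6 is its carbonyl carbon, carrying a methyl group and one hydrogen, and O1 is the carbonyl oxygen. The other is a formate ester of hydroxylamine: C2 is the formyl carbon, carrying one hydrogen and an unlabelled double-bonded oxygen, and O9 is the oxygen that joins C2 to the amino group. Both molecules are drawn neutral, and neither holds a ring. The four labelled atoms come two from each molecule: C6 and O1 from the aldehyde, C2 and O9 from the ester. C6-O1 drops to a single bond. At the saddle point C6, O1, C2 and O9 form a ring of four atoms. What is new in the product is C6 as a stereocentre, drawn in one configuration and bearing methyl, hydrogen, O1 and O9; O1 now bears the formyl group, and O9 the amino group. Geometries from B3LYP-D3(BJ)/def2-SVP; on them electronic energies in the gas phase, barriers from the separated molecules. +2.7 kcal/mol: by so much this step's barrier moves from B3LYP-D3(BJ)/def2-SVP, 34.2 kcal/mol, to ωB97M-V/def2-TZVP, 36.9 kcal/mol. The 102 steps of its class computed alike show +2.9 kcal/mol in the median for that change, eight of ten between +1.4 kcal/mol and +4.6 kcal/mol: this step lies inside that span. A next step of this class computed alike: its barrier at B3LYP-D3(BJ)/def2-SVP plus the class's median, give or take 1.7 kcal/mol, is what to expect at ωB97M-V/def2-TZVP: it held in eight of ten or more of these steps. Left as it stands, this step's 34.2 kcal/mol at B3LYP-D3(BJ)/def2-SVP lies 2.7 kcal/mol from its barrier at ωB97M-V/def2-TZVP; the sum with the median, 37.1 kcal/mol, is 0.2 kcal/mol off, within the allowance. This step belongs to the 102 steps counted.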